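Look first at what is drawn. One partner, `[CH:8]#[N+:4][S-:5]`, is a chain of three atoms, C8, N4 and S5, with a formal plus on N4 and a formal minus on S5. The other partner, `[CH:2]1=[C:1](c2ncco2)CCC1`, is a carbocycle whose double bond C1-C2 carries an oxazole ring on C1 and a hydrogen on C2. Which bonds change? C8-C1 forms and S5-C2 forms, while C8-N4 drops to a double bond and C1-C2 drops to a single bond.

What has been altered between the two members? Only the group on C8. You have a hydrogen there in the hydrogen member, and in `FC(F)C#[N+][S-]` you have a difluoromethyl group. That places the group directly on an atom that takes on a new bond.

What should that group do? The forecaster reasoned that the difluoromethyl group would pull electron density out of the chain and lower its unoccupied orbital, which should help the barrier somewhat. The forecaster expected the oxazole ring on C1 to mute that gain. It expected a price at C1, which would become a quaternary centre. A group on C8 should push into that corner, and a hydrogen should cost nothing. The forecaster thought the substituted chain would also have to carry its group through the bending. The forecaster concluded that this cost would outweigh the electronic help. It expected the hydrogen member to have the lower barrier, and it guessed a size for that gap.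

What follows is electronic energy at ωB97M-V/def2-TZVP on geometries from B3LYP-D3(BJ)/def2-SVP in the gas phase wherever nothing else is named, with each barrier counted from the separated molecules. The order of the two members: the blind forecast that the hydrogen member would have the lower barrier does not hold: the barrier in electronic energy above the separated molecules at ωB97M-V/def2-TZVP//B3LYP-D3(BJ)/def2-SVP in the gas phase for the hydrogen member, 7.3 kcal/mol, is higher than that for the difluoromethyl member, 3.8 kcal/mol. The blind forecast of 1.5 kcal/mol for the gap by which the hydrogen member would lie below the other, both barriers taken in electronic energy above the separated molecules at ωB97M-V/def2-TZVP//B3LYP-D3(BJ)/def2-SVP in the gas phase, came out 5.0 kcal/mol too large. Going from one member to the other, the barrier in electronic energy above the separated molecules at ωB97M-V/def2-TZVP//B3LYP-D3(BJ)/def2-SVP in the gas phase of the difluoromethyl member lies 3.5 kcal/mol below that of the hydrogen member.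

Now you can open up each transition state. Bond orders are Wiberg bond orders in the IAO basis, at B3LYP-D3(BJ)/def2-SVP. Where on the path do you stand? The transition state is early in both members.

The group stands on C8. The bond to ask about next is C8-C1, and you read it beside S5-C2 at the other end of the chain. How do those two compare in the hydrogen member? At the transition state of the hydrogen member, S5-C2 and C8-C1 are about equally far along. And with the new group on C8? S5-C2 and C8-C1 are about equally far along at the transition state of the difluoromethyl member. Across the pair, the two members are about the same in the mean share of their change in bond order that the two forming bonds have made, the share of its change in bond order that C8-C1 has made, the share of its change in bond order that S5-C2 has made and the synchronicity, all at the transition state.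

Where does the step end? The reaction energy in electronic energy between the separate, relaxed molecules of the two sides at ωB97M-V/def2-TZVP//B3LYP-D3(BJ)/def2-SVP in the gas phase for the difluoromethyl member, -58.3 kcal/mol, is lower than that for the hydrogen member, -50.9 kcal/mol.

Finally, how do the two barriers look at the level that built the geometries? The barrier in electronic energy above the separated molecules at B3LYP-D3(BJ)/def2-SVP in the gas phase for the difluoromethyl member, -0.9 kcal/mol, is lower than that for the hydrogen member, 3.6 kcal/mol.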